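Every bond stays the same on both sides of this step, and I start from that. The atoms keep their partners, and start and end are drawn alike. Here is the molecule: `OC(=O)c1cc(C[NH:3][C@@H:9]2[CH2:1][CH2:10][CH2:2][CH2:7][C@H:6]2[NH:4]Cc2c(ccc(c2)C(=O)O)[OH:8])c([OH:5])cc1`. I read the moving part off the drawing. It is the carbon ring C9-C1-C10-C2-C7-C6. N3 sits on C9 and N4 sits on C6, and C6-C9 is the ring bond between them. Each nitrogen carries a benzyl arm with a phenol hydroxyl and a carboxylic acid. H8 belongs to the hydroxyl on the arm at N4. O5 is the hydroxyl oxygen on the arm at N3. The step is a cyclohexane ring leaving its chair. I pin down the ends of the motion. N3 on C9 is equatorial and N4 on C6 is equatorial in the starting chair. The ring sets out as a chair and ends as a twist-boat. My numbers need an origin. A neural network potential named OrbMol v2 supplied both energies and geometries.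

The forecaster began from the bare ring, took its climb out of the chair and its resting place in the twist-boat as a baseline, and asked how far the substituents would shift them. The forecaster saw no axial load at the start, found the arms gauche to each other, and had each phenol hydrogen reaching for its own nitrogen, H8 to N4 and the hydroxyl at O5 to N3. A weak contact between an amine hydrogen and the neighbouring nitrogen seemed to add to that network. At the crest the torsion about C6-C9 had to change, which could push the arms together and strain that nitrogen contact. The phenol-to-nitrogen rings were local to each arm and were judged to survive, and the arms could swing away, so the penalty at the crest was taken as small. In the twist-boat the forecaster placed the pair in roomy pseudo-equatorial sites, with the end held near the parent value and raised a little by lost gauche comfort and by eclipsing near the substituted carbons. The commitment was a barrier a little above the parent and an end a little above the parent too.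

Now I turn to the calculation. The measure is gas-phase electronic energy, from the starting form, except where stated. The computation gives a 10.4 kcal/mol barrier in electronic energy. The barrier rests on one starting conformer. The guess for the barrier in electronic energy, 11.5 kcal/mol, proved 1.1 kcal/mol too high. With heat and motion added, I read a barrier of 10.6 kcal/mol in free energy at 298 K, low modes treated after Grimme. Counted from the start, the final form is 4.3 kcal/mol higher in electronic energy. The forecast of 6.5 kcal/mol for end minus start in electronic energy turned out 2.2 kcal/mol too high. The free energy of the step at 298 K comes to 4.3 kcal/mol. My ledger also carries 6.1 kcal/mol in electronic energy for the reverse step. I check the ring itself next. The ring's puckering amplitude moves from 0.56 Å through 0.59 Å at the transition state to 0.80 Å. Then I look across the gap between the arms. The contact H8···O5 moves from 3.0 Å through 2.3 Å in the transition state to 2.3 Å. I keep in mind where these numbers come from. The potential imitates ωB97M-V/def2-TZVPD. I mark the limit of this work. This is the first leg of a ring inversion; the way on to the other chair was not computed.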